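The first partner, `[CH:3]#[N+:5][CH2-:9]`, is a chain of three heavy atoms. C3 is a terminal carbon with one hydrogen, drawn with a triple bond to the positively charged N5. On the other side of N5 sits C9, a methylene end that carries the formal negative charge. Nothing but hydrogen stands on either carbon terminus.

The second partner, `C[C:4](C(F)(F)F)=[CH2:2]`, is an alkene with two unlike ends. C2 is a plain methylene carbon. C4 bears both a methyl group and a trifluoromethyl group and has no hydrogen of its own.

The product `C[C@:4]1(C(F)(F)F)[CH:3]=[N:5][CH2:9][CH2:2]1` is a ring of five atoms. Reading round it shows what has to happen. C3-C4 forms and C9-C2 forms, so each terminus of the three-atom chain is joined to one alkene carbon. C4-C2 drops to a single bond. In the ring C3 is drawn with a double bond to N5, and C4 has become a carbon with four different neighbours, still holding its methyl and trifluoromethyl groups.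

The ends of the alkene differ in what they carry, and that raises the questions. Do the two new bonds change together or one after the other? Where on the path does the transition state lie? How high is the barrier?

Two conventions are needed for the walk along the path. For the bonding, the charges are IAO charges and the bond orders are of Wiberg's kind, in the IAO basis. For the energies, barriers are counted from the complex of the two partners; unless something else is named they are given in electronic energy, in the gas phase, at B3LYP-D3(BJ)/def2-SVP.

The place to look at the reactant end is the pair of gaps between the partners, one at the substituted carbon C4 and one at the methylene carbon C2. In the calculation, at 26% of the stretch of the path in which the bonds change the electronic energy at B3LYP-D3(BJ)/def2-SVP in the gas phase is 7.1 kcal/mol above the complex of the two partners, with C3-C4 at 2.54 Å (bond order 0.14), C9-C2 at 2.58 Å (0.16).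

Where does the top of the profile stand? According to the computed path, the transition state lies at 35% of the stretch of the path in which the bonds change.

How high is that top? The optimised saddle point corresponds to a barrier in electronic energy above the complex of the two partners at B3LYP-D3(BJ)/def2-SVP in the gas phase that comes to 7.6 kcal/mol. A single-point energy on the same geometries yields a barrier in electronic energy above the complex of the two partners at ωB97M-V/def2-TZVP//B3LYP-D3(BJ)/def2-SVP in the gas phase that comes to 8.7 kcal/mol.

Beyond the saddle point the same two contacts remain the thing to watch, now at the product end, where the five-membered ring is the structure to compare with. What are the two distances there, and where does the energy stand? The calculation finds that at 96% of the stretch of the path in which the bonds change the electronic energy at B3LYP-D3(BJ)/def2-SVP in the gas phase is 50.0 kcal/mol below the complex of the two partners, with C3-C4 at 1.73 Å (bond order 0.87), C9-C2 at 1.70 Å (0.95).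

That leaves the question of sequence between the bond at the carbon with two substituents and the bond at the carbon with none. Followed over the whole stretch, along the path C9-C2 and C3-C4 change together.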